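Question: how high is the barrier for the rearrangement of `[CH2:6]=[CH:2][O:8][CH2:7]/[CH:5]=[CH:9]/C(=O)CC` to `C=C[C@H](CC=O)C(=O)CC`, and on which conventions does the quoted value depend?

Answer. The reacting atoms form a chain that runs C6, C2, O8, C7, C5, C9. C6 is a terminal methylene carbon joined by a double bond to C2, and C2 carries the ether oxygen O8. O8 is bonded to the methylene carbon C7, which sits next to the alkene C5-C9. C9 bears the ketone carbonyl carbon, and that carbon carries an ethyl group. In the step C6-C9 forms and O8-C7 breaks. C2-O8 rises to a double bond, which makes an aldehyde, and C7-C5 rises to a double bond, which makes a terminal vinyl group. C6-C2 drops to a single bond and C5-C9 drops to a single bond. C9 ends with four single bonds, as a stereocentre. At the transition state the reacting atoms form a ring of six atoms, in a boat shape, with the ketone carbonyl group s-cis to the reacting C5-C9 double bond.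

From the structures one would expect a step that releases energy, since a carbonyl double bond and a carbon-carbon single bond are made. The forecaster reasoned that the alkene stands in conjugation with the ketone in the reactant and that the product would lack this conjugation. It reasoned that this loss should take away part of the energy release of an unsubstituted allyl vinyl ether. For the barrier, the forecaster assumed a value like that of the parent system and expected the boat to add a penalty against a chair. The forecaster thought that giving up the conjugation on the way to the saddle point would add a further cost.

The convention comes next: barriers are counted from the reactant at its lowest located minimum; unless something else is named they are given in electronic energy, in the gas phase, at ωB97M-V/def2-TZVP//B3LYP-D3(BJ)/def2-SVP. For this saddle point the calculation gives a barrier in electronic energy above the reactant at its lowest located minimum at ωB97M-V/def2-TZVP//B3LYP-D3(BJ)/def2-SVP in the gas phase that comes to 39.4 kcal/mol. The blind forecast of 32.0 kcal/mol for the barrier in electronic energy above the reactant at its lowest located minimum at ωB97M-V/def2-TZVP//B3LYP-D3(BJ)/def2-SVP in the gas phase came out 7.4 kcal/mol too low. The energy balance of the step is a reaction energy of -16.9 kcal/mol in electronic energy between the separate, relaxed molecules of the two sides at ωB97M-V/def2-TZVP//B3LYP-D3(BJ)/def2-SVP in the gas phase. On that balance, the blind forecast of -14.0 kcal/mol for the reaction energy in electronic energy between the separate, relaxed molecules of the two sides at ωB97M-V/def2-TZVP//B3LYP-D3(BJ)/def2-SVP in the gas phase came out 2.9 kcal/mol too high.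

Now the starting point of the count. Followed back from the saddle point, the path ends in a minimum of its own, and counting from there yields a barrier in electronic energy above the minimum at the reactant end of the path at ωB97M-V/def2-TZVP//B3LYP-D3(BJ)/def2-SVP in the gas phase that comes to 37.6 kcal/mol.

Then the level of theory, on unchanged geometries. With the saddle point and the minima on both sides kept as optimised at B3LYP-D3(BJ)/def2-SVP, the barrier in electronic energy above the reactant at its lowest located minimum in the gas phase comes to 32.7 kcal/mol at B3LYP-D3(BJ)/def2-SVP, 30.9 kcal/mol at B3LYP-D3(BJ)/6-31G(d), 40.8 kcal/mol at M06-2X/6-31G(d), 35.2 kcal/mol at PBE0-D3(BJ)/def2-TZVP and 39.4 kcal/mol at ωB97M-V/def2-TZVP. Against the level of the geometry, in electronic energy in the gas phase, the change from B3LYP-D3(BJ)/def2-SVP to M06-2X/6-31G(d)//B3LYP-D3(BJ)/def2-SVP raises the barrier, counted from the reactant at its lowest located minimum, by 8.1 kcal/mol. With another functional, in electronic energy in the gas phase, the change from B3LYP-D3(BJ)/def2-SVP to PBE0-D3(BJ)/def2-TZVP//B3LYP-D3(BJ)/def2-SVP raises the barrier, counted from the reactant at its lowest located minimum, by 2.4 kcal/mol. With the other small basis set, in electronic energy in the gas phase, the change from B3LYP-D3(BJ)/def2-SVP to B3LYP-D3(BJ)/6-31G(d)//B3LYP-D3(BJ)/def2-SVP lowers the barrier, counted from the reactant at its lowest located minimum, by 1.9 kcal/mol.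

Finally the medium. Going from the gas phase to a conductor-like polarizable continuum model of acetonitrile at B3LYP-D3(BJ)/def2-SVP, in electronic energy, lowers the barrier, counted from the reactant at its lowest located minimum, by 1.2 kcal/mol. With the second model of that solvent, going from the gas phase to the SMD (solvation model based on density) continuum model of acetonitrile at B3LYP-D3(BJ)/def2-SVP, in electronic energy, moves the barrier, counted from the reactant at its lowest located minimum, by 1.0 kcal/mol, which counts as about the same. For toluene, going from the gas phase to a conductor-like polarizable continuum model of toluene at B3LYP-D3(BJ)/def2-SVP, in electronic energy, moves the barrier, counted from the reactant at its lowest located minimum, by 0.6 kcal/mol, which counts as about the same, and going from the gas phase to the SMD (solvation model based on density) continuum model of toluene at B3LYP-D3(BJ)/def2-SVP, in electronic energy, moves the barrier, counted from the reactant at its lowest located minimum, by 0.4 kcal/mol, which counts as about the same.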